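Read off the drawing `CCC(=O)[C:10]1=[CH:7][CH2:6][CH:3]=[C:5](C)[CH2:9]1>>CCC(=O)[c:10]1[cH:7][cH:6][cH:3][c:5](C)[cH:9]1.[H][H]`, a propanoyl group stands on C10 and a methyl group on C5, and both of these ring carbons are bonded to C9, one of the reacting atoms.

The step drawn here, read from left to right, is a loss of dihydrogen from a cyclohexa-1,4-diene to an arene.

What stands on each side? The left side holds one molecule, a ring of six carbons with two drawn double bonds, C7-C10 and C5-C3, and two methylene carbons, C6 and C9, opposite each other in the ring. The right side holds two molecules: a ketone whose arene ring bears the propanoyl and methyl groups, and dihydrogen.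

Which bonds are gone, and which is new? Two bonds break, H6-C6 and C9-H9. One bond forms, H6-H9, between the two hydrogens that the ring has lost.

What surrounds the other reacting carbon? C6 is bonded to C7 and C3, and each of those two ring carbons carries one hydrogen and no substituent group.

How does the ring look on the product side? C6 and C9 each bear one hydrogen, and C7-C10 and C5-C3 are drawn alike with the other four ring bonds.

Each reaction energy is taken between the separate, relaxed molecules of the two sides; the two levels differ in how the energy is computed, not in the structures: the geometries are those of B3LYP-D3(BJ)/def2-SVP; all energies are electronic energies in the gas phase.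

The reaction energy of this step is 0.8 kcal/mol at B3LYP-D3(BJ)/def2-SVP, -0.9 kcal/mol at B3LYP-D3(BJ)/def2-TZVP; that is a shift of -1.7 kcal/mol; the reaction energy's sign turns between the two levels.

Over 117 counted steps of this class, the shift has its median at -1.9 kcal/mol; -2.1 kcal/mol to -1.6 kcal/mol holds eight of ten; this step, one of those counted, lies inside that span.

Given a further step of the class, the estimate of the reaction energy at B3LYP-D3(BJ)/def2-TZVP is the value at B3LYP-D3(BJ)/def2-SVP less 1.9 kcal/mol, allowing 0.3 kcal/mol, as far as that span reaches from the median; the margin tells how well the one level can stand in for the other in this class, not how accurate either is.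

This step by the rule: 0.8 kcal/mol less 1.9 kcal/mol comes to -1.1 kcal/mol; the calculation at B3LYP-D3(BJ)/def2-TZVP has -0.9 kcal/mol, 0.2 kcal/mol away, inside the margin. This step's reaction energy is better taken from ωB97M-V/def2-TZVP, which on the same geometries gives +3.7 kcal/mol. In electronic energy the step is therefore uphill, not downhill.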